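The groups on the reacting atoms can be read straight off the drawing: `Fc1ccc([C:8]#[N+:7][O-:9])cc1.O=C[C:1](Cl)=[CH2:5]>>O=C[C@:1]1(Cl)[C:8](c2ccc(F)cc2)=[N:7][O:9][CH2:5]1`. As drawn, from left to right, this step is a 1,3-dipolar cycloaddition of a nitrile oxide to an alkene.

In the nitrile oxide `Fc1ccc([C:8]#[N+:7][O-:9])cc1`, C8 carries a phenyl ring with a fluorine para to it, and a triple bond ties C8 to N7. N7 bears the positive formal charge, and O9, bonded to N7, bears the negative one. The alkene `O=C[C:1](Cl)=[CH2:5]` has two different ends. C1 holds a chlorine and an aldehyde group and has no hydrogen, and the carbonyl carbon of that group sits one bond away from C1. C5 is a methylene end with two hydrogens. Of the four atoms that take up new bonds, C8 and C1 carry the substituents, while O9 has none and C5 has hydrogens alone.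

Two bonds form. C8-C1 is the new bond from the nitrile oxide carbon to the carbon with the chlorine and the aldehyde group, and O9-C5 is the new bond from the oxygen to the methylene end. C1-C5 drops to a single bond, and C8-N7, triple in the nitrile oxide, is a double bond in the product `O=C[C@:1]1(Cl)[C:8](c2ccc(F)cc2)=[N:7][O:9][CH2:5]1`. That product has a five-membered ring, running C1, C8, N7, O9, C5, and it carries no formal charges. C1 now bears four different groups, and the drawing shows one configuration at it.

The zero of every barrier is the separated molecules; nothing was optimised in a solvent model: the gas-phase geometries are kept, and the energy in such a model is computed on them as they are; one level serves throughout, B3LYP-D3(BJ)/def2-SVP, and the energies are electronic. For this step the calculation gives a barrier of 7.2 kcal/mol in the gas phase and of 8.1 kcal/mol in a conductor-like polarizable continuum model of toluene; the shift with the change of medium is +0.9 kcal/mol. Taking the 1,540 counted steps of the class together, the barrier shifts by a median of +0.9 kcal/mol, in eight of ten steps by +0.5 kcal/mol to +1.5 kcal/mol; this step, itself counted, lies within that span. With a further step of the class in view, the class's rule gives that step's barrier in the conductor-like model of toluene as the one in the gas phase plus 0.9 kcal/mol, the margin being 0.6 kcal/mol, the farthest that the span runs from its median; such a margin leaves the continuum model's own error aside; with 0.6 kcal/mol of margin on 0.9 kcal/mol, eight cases of ten share the sign of the shift, while its size runs from +0.5 kcal/mol to +1.5 kcal/mol. For the step at hand, 7.2 kcal/mol plus 0.9 kcal/mol gives 8.1 kcal/mol, the very value computed in the conductor-like model of toluene, to the tenth; had nothing been added, 0.9 kcal/mol would lie between the two.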